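Notes to self on the bis(trifluoromethyl) hexadiene rearrangement, `FC(F)(F)[C:4](=[CH2:7])[CH2:8][CH2:1][C:5](C(F)(F)F)=[CH2:6]>>FC(F)(F)[C:4]([CH2:7][CH2:6][C:5](C(F)(F)F)=[CH2:1])=[CH2:8]`.

Start with what the drawing shows. The chain of reacting atoms runs C7, C4, C8, C1, C5, C6. C4 and C5 each carry a trifluoromethyl group. C7 and C6 are the terminal methylene ends, and C8 and C1 are the two saturated methylene carbons in the middle. The fluorinated groups therefore sit on the inner alkene carbons, one atom away from the bond that forms and one atom away from the bond that breaks.

Bond bookkeeping: C7-C6 forms, C8-C1 breaks. C7-C4 drops to a single bond and C5-C6 drops to a single bond, while C4-C8 rises to a double bond and C1-C5 rises to a double bond. Written without labels, reactant `C=C(CCC(=C)C(F)(F)F)C(F)(F)F` and product `C=C(CCC(=C)C(F)(F)F)C(F)(F)F` are the same molecule, so only the labels tell the two sides apart.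

At the saddle point the reacting atoms form a ring of six atoms, and its shape is a boat. The saddle point and the minima on both sides were optimised at B3LYP-D3(BJ)/def2-SVP; the other levels are single points on those structures.

Questions to keep open while reading on. How high is the barrier at the level of the geometries? What does each of the other levels give for it, and which way does each shift go?

Convention before any energy: the level is B3LYP-D3(BJ)/def2-SVP in the gas phase and the energies are given in electronic energy, unless something else is named; a barrier is counted from the reactant at its lowest located minimum.

For the climb to the boat saddle point, the calculation finds a 39.5 kcal/mol barrier in electronic energy above the reactant at its lowest located minimum at B3LYP-D3(BJ)/def2-SVP in the gas phase. The two sides are linked by a reaction energy in electronic energy between the separate, relaxed molecules of the two sides at B3LYP-D3(BJ)/def2-SVP in the gas phase that comes to 0.0 kcal/mol.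

Next, a new functional with the basis set kept. The single points come out as a 41.8 kcal/mol barrier in electronic energy above the reactant at its lowest located minimum at PBE0-D3(BJ)/def2-SVP//B3LYP-D3(BJ)/def2-SVP in the gas phase. As for the shift, in electronic energy in the gas phase, the change from B3LYP-D3(BJ)/def2-SVP to PBE0-D3(BJ)/def2-SVP//B3LYP-D3(BJ)/def2-SVP raises the barrier, counted from the reactant at its lowest located minimum, by 2.4 kcal/mol.

Then that functional with the other basis set. Computed here is a 41.3 kcal/mol barrier in electronic energy above the reactant at its lowest located minimum at PBE0-D3(BJ)/def2-TZVP//B3LYP-D3(BJ)/def2-SVP in the gas phase. Against the geometry's own level, in electronic energy in the gas phase, the change from B3LYP-D3(BJ)/def2-SVP to PBE0-D3(BJ)/def2-TZVP//B3LYP-D3(BJ)/def2-SVP raises the barrier, counted from the reactant at its lowest located minimum, by 1.8 kcal/mol.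

The remaining level yields a 46.3 kcal/mol barrier in electronic energy above the reactant at its lowest located minimum at ωB97X-D/def2-TZVP//B3LYP-D3(BJ)/def2-SVP in the gas phase. For this one, in electronic energy in the gas phase, the change from B3LYP-D3(BJ)/def2-SVP to ωB97X-D/def2-TZVP//B3LYP-D3(BJ)/def2-SVP raises the barrier, counted from the reactant at its lowest located minimum, by 6.8 kcal/mol.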